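`Br[C:9]#[N+:4][O-:7].CC(C)(C)/[CH:5]=[CH:6]/[N+](=O)[O-]>>CC(C)(C)[C@@H:5]1[C:9](Br)=[N:4][O:7][C@H:6]1[N+](=O)[O-]`

`Br[C:9]#[N+:4][O-:7].CC/[CH:5]=[CH:6]/[N+](=O)[O-]>>CC[C@@H:5]1[C:9](Br)=[N:4][O:7][C@H:6]1[N+](=O)[O-]`

Taken from left to right as drawn, the one reaction is a 1,3-dipolar cycloaddition of a nitrile oxide to an alkene and so is the other.

Single change between the two: the group on C5, a tert-butyl group in the tert-butyl member and an ethyl group in the ethyl member. Left-hand side of each reaction: two separate molecules. One is the nitrile oxide, with bromine on C9, C9 triple-bonded to N4, and N4 bonded to O7; N4 carries a formal plus charge and O7 a formal minus charge. The other is an alkene with a C5-C6 double bond, the varied group on C5 and a nitro group on C6. Right-hand side of each reaction: one molecule, built on a five-membered ring that runs C5, C9, N4, O7, C6 and back to C5. For both members, C9-C5 forms and O7-C6 forms. C5-C6 drops to a single bond. C9-N4 is triple on the left-hand side and double on the right-hand side. The formal charges on N4 and O7 are gone. The varied group stands directly on C5, an atom whose bonds change, on both sides: on an alkene carbon in the left-hand side, on a ring carbon bonded to C9 and C6 in the right-hand side.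

Neither the kind of energy nor the medium changes: each number is an electronic reaction energy in the gas phase; right-hand side less left-hand side, taken between the separate, relaxed molecules of the two sides: that is either member's reaction energy; structures are not part of the comparison: reactants and products are those optimised at B3LYP-D3(BJ)/def2-SVP for both levels; which member has the lower, that is the more negative, reaction energy is said only for differences above 1.0 kcal/mol.

At B3LYP-D3(BJ)/def2-SVP the tert-butyl member shows a reaction energy of -48.6 kcal/mol, the ethyl member one of -49.1 kcal/mol; neither is named as the lower, since 0.5 kcal/mol is too close to call.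

At B3LYP-D3(BJ)/def2-TZVP, -44.0 kcal/mol is computed as the reaction energy of the tert-butyl member, -45.4 kcal/mol as that of the ethyl member; the two differ by 1.4 kcal/mol, with the ethyl member the lower.

On paper, the ethyl member's reaction forwards and the tert-butyl member's backwards add up to an exchange, whose energy is the ethyl member's reaction energy less the tert-butyl member's.

From B3LYP-D3(BJ)/def2-SVP to B3LYP-D3(BJ)/def2-TZVP, +4.6 kcal/mol is the shift of the tert-butyl member's reaction energy and +3.7 kcal/mol that of the ethyl member's: the difference goes from -0.5 kcal/mol to -1.4 kcal/mol, a change of 0.9 kcal/mol.

The count for this class covers 865 pairs built from 961 reactions: 0.5 kcal/mol is the median size of a difference's change, 4.4 kcal/mol that of a reaction energy's shift; in eight pairs out of ten the change is 0.9 kcal/mol or less; 624 pairs can be ranked at B3LYP-D3(BJ)/def2-SVP, and at B3LYP-D3(BJ)/def2-TZVP the ranking is unchanged in 541, reversed in none and lost, as too close, in 83; this pair was itself counted.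

On a further pair from this class, no correction is applied: the difference at B3LYP-D3(BJ)/def2-SVP is taken over at B3LYP-D3(BJ)/def2-TZVP, and eight times out of ten that misses by 0.9 kcal/mol or less; in 541 of the 624 ranked pairs the lower member stays the same; single reaction energies are shifted at least twice as much, 4.4 kcal/mol against 0.5 kcal/mol in the median; the accuracy of either level is not what these counts test.

For this pair the rule is off by 0.9 kcal/mol, a miss within the 0.9 kcal/mol that covers eight pairs in ten; and a ranking is possible at B3LYP-D3(BJ)/def2-TZVP (the ethyl member lower) but not at B3LYP-D3(BJ)/def2-SVP.

How often such an estimate holds was counted on some computed cases of the class; for further cases it may hold less often.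

The reaction energies are better taken from ωB97M-V/def2-TZVP, which on the same geometries gives -55.8 kcal/mol for the tert-butyl member and -56.9 kcal/mol for the ethyl member.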